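`C1CCC(C[CH2:7][N+:9]#[C-:1])C1>>C1CCC(C[CH2:7][C:1]#[N:9])C1`

`CCOC[CH2:7][N+:9]#[C-:1]>>CCOC[CH2:7][C:1]#[N:9]`

As drawn, from left to right, either reaction is a rearrangement of an isocyanide to a nitrile.

The single change between the two structures is one group: the cyclopentyl member carries a saturated ring of five carbons, joined through a ring carbon, at the place where the ethoxy member carries an ethoxy group, joined through its oxygen. Each reactant ends in the same isocyano unit: methylene carbon C7 is bonded to N9, and N9 is triply bonded to the terminal carbon C1, with a formal positive charge on N9 and a formal negative charge on C1. In both reactions the C7-C1 bond forms and the C7-N9 bond breaks, while C1 and N9 remain joined by a triple bond. The changed group is attached to the unlabelled methylene carbon bonded to C7, one carbon away from the reacting atoms. Both products are nitriles, in which C7 carries a cyano group with N9 at its end and no atom bears a formal charge.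

Either member's barrier starts from the reactant at its lowest located minimum; at 1.0 kcal/mol or less a gap counts as too close to call; the numbers compared are electronic energies at B3LYP-D3(BJ)/def2-SVP; no structure is optimised anew in the solvent model: the geometries are the gas-phase ones.

The barriers in the gas phase are 43.1 kcal/mol for the cyclopentyl member and 44.6 kcal/mol for the ethoxy member; the gap is 1.5 kcal/mol, and the lower barrier is the cyclopentyl member's.

The cyclopentyl member's barrier stands at 43.6 kcal/mol and the ethoxy member's at 44.5 kcal/mol in a conductor-like polarizable continuum model of acetonitrile: 0.9 kcal/mol apart, and so too close to call.

Between the gas phase and the conductor-like model of acetonitrile the two barriers move by +0.5 kcal/mol (the cyclopentyl member) and -0.1 kcal/mol (the ethoxy member); with its sign, as the ethoxy member's barrier less the cyclopentyl member's, the gap reads +1.5 kcal/mol and then +0.9 kcal/mol: a move of 0.6 kcal/mol.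

For the 134 pairs counted in this class, which 132 reactions make up, the sizes of the moves have these medians: 0.5 kcal/mol for a barrier, 0.2 kcal/mol for a gap; for eight of ten gaps the move is 0.4 kcal/mol or less; of the 17 pairs whose gap is called in the gas phase, the order in the conductor-like model of acetonitrile is the same in 9, the reverse in none and too close to call in 8; the count takes in this pair too.

With a further pair of the class in view, the gap in the conductor-like model of acetonitrile is estimated as the gap in the gas phase, plus or minus 0.4 kcal/mol in eight cases of ten; a barrier by itself moves by 0.5 kcal/mol in the median, at least twice as far as a gap (0.2 kcal/mol); the 0.4 kcal/mol comes from the spread of the gaps' moves and says nothing of the error of the continuum model.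

This pair's own move of the gap, 0.6 kcal/mol, lies beyond the 0.4 kcal/mol that covers eight cases of ten; the pair's order, called in the gas phase, comes too close to call in the conductor-like model of acetonitrile.

How often such an estimate holds was counted on some computed cases of the class; for further cases it may hold less often.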